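I look at what the forecaster looked at: `COC[C:7]1=[CH:8][CH2:4][S:9](=O)(=O)[C@H:3]1C>>COC/[C:7]([CH:8]=[CH2:4])=[CH:3]\C.O=[S:9]=O`. As drawn, from left to right, this step is a cheletropic loss of sulfur dioxide from a 3-sulfolene to a diene. The forecaster thought that the ring would give up its sulfur with both oxygens as sulfur dioxide.

I read the drawing for myself. The drawn ring has five atoms. S9 is bonded to C3 and C4 and bears two oxygens. C3 bears a methyl group. C4 is a methylene end. C7 bears the methoxymethyl group and is double-bonded to C8. Now I write down the changes. Two bonds break, C3-S9 and C4-S9. C4-C8 rises to a double bond. C7-C3 rises to a double bond. C8-C7 drops to a single bond. No new bond forms between atoms that were apart. The four carbons end up as one chain, C4, C8, C7, C3, with a double bond at each end. I commit to that map and move on.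

The forecaster reasoned that the cost of the step would lie in losing those two bonds to sulfur. It reasoned that the gain of a second carbon-carbon double bond would repay part of that cost. It also expected the departure of a small gaseous molecule to trim the barrier in free energy. The forecaster judged that the remote methoxymethyl group would change the barrier only marginally.

The two breaking bonds were not expected to look alike. The methyl group on C3 should stabilize the partial radical or cationic character at a carbon whose bond to sulfur is stretching. The forecaster concluded that C3-S9 would stretch beyond C4-S9 on its unsubstituted methylene end. The saddle point should lie roughly midway along the step. Both bonds to sulfur should be stretched well past normal, with the sulfur dioxide still in place.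

I want three things from the calculation: the two lengths, the position of the saddle point and the barrier. I go through them one at a time.

I take the methylene side. The computed geometry has C4-S9 at 1.84 Å at the reactant end of the path and C4-S9 at 2.25 Å at the transition state. The forecast of 2.30 Å for C4-S9 was 0.05 Å too long, which counts as a hit.

Now the methyl side. Here the optimised structures show C3-S9 at 1.86 Å at the reactant end of the path and C3-S9 at 2.42 Å at the transition state. The forecast of 2.45 Å for C3-S9 was 0.03 Å too long, which counts as a hit. I set the two side by side. C3-S9 at the transition state, 2.42 Å, is longer than C4-S9, 2.25 Å.

How far have the bonds come? By bond order is meant the Wiberg bond order in the IAO basis, by charge the IAO charge, at B3LYP-D3(BJ)/def2-SVP. On the sulfur side I find a C4-S9 bond order of 0.38 at the transition state and a C3-S9 bond order of 0.29. The carbon chain shows a C4-C8 bond order of 1.37, a C7-C3 bond order of 1.36 and a C8-C7 bond order of 1.46. C4-S9 has made 49% of its change in bond order. C3-S9 has made 64% of its change in bond order. On average the two breaking bonds stand at 57% of their change in bond order. I also note a synchronicity of 0.87 at the transition state. Along the path the bonds change in one stage. The blind forecast that the transition state would be central holds: the transition state is central.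

Now the charges, atom by atom. S9 carries a charge of 1.90 e on S9 at the reactant end of the path and a charge of 1.50 e on S9 at the transition state. For C3 the calculation has a charge of -0.28 e on C3 at the reactant end of the path and a charge of -0.13 e on C3 at the transition state. C4 shows a charge of -0.44 e on C4 at the reactant end of the path and a charge of -0.34 e on C4 at the transition state.

That leaves the energy. The level is ωB97X-D/def2-TZVP//B3LYP-D3(BJ)/def2-SVP in the gas phase and the energies are given in free energy (low modes after Grimme, 1 M), unless something else is named; a barrier is counted from the minimum at the reactant end of the path. The balance of the whole step is a 12.7 kcal/mol reaction energy in free energy (low modes after Grimme, 1 M) between the minima at the two ends of the path at ωB97X-D/def2-TZVP//B3LYP-D3(BJ)/def2-SVP in the gas phase.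

I ask about the surroundings, one polar and one nonpolar continuum. Going from the gas phase to a conductor-like polarizable continuum model of acetonitrile at B3LYP-D3(BJ)/def2-SVP, in electronic energy, raises the barrier, counted from the reactant at its lowest located minimum, by 1.5 kcal/mol. Going from the gas phase to a conductor-like polarizable continuum model of toluene at B3LYP-D3(BJ)/def2-SVP, in electronic energy, moves the barrier, counted from the reactant at its lowest located minimum, by 0.9 kcal/mol, which counts as about the same.

Now the height of the climb, method by method. The barrier in free energy (low modes after Grimme, 1 M) above the minimum at the reactant end of the path in the gas phase, always with the saddle point and the minima on both sides as optimised at B3LYP-D3(BJ)/def2-SVP, comes to 15.8 kcal/mol at B3LYP-D3(BJ)/def2-SVP, 18.0 kcal/mol at B3LYP/6-31G(d), 28.4 kcal/mol at M06-2X/def2-TZVP, 28.5 kcal/mol at PBE0-D3(BJ)/def2-TZVP and 30.0 kcal/mol at ωB97X-D/def2-TZVP. The blind forecast of 31.0 kcal/mol for the barrier in free energy (low modes after Grimme, 1 M) above the minimum at the reactant end of the path at ωB97X-D/def2-TZVP//B3LYP-D3(BJ)/def2-SVP in the gas phase was 1.0 kcal/mol too high, which counts as a hit.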